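Start with the groups on the carbons that react in `CN(C)C(=O)[CH:9]=[N+:7]=[N-:5].CC(=O)[C:3]#[CH:2]>>CC(=O)[C:3]1=[CH:2][C@@H:9](C(=O)N(C)C)[N:7]=[N:5]1`: the diazo carbon C9 carries a dimethylamide group and one hydrogen, the alkyne carbon C3 carries an acetyl group, and C2, the end carbon of the alkyne, carries one hydrogen. The step drawn here, read from left to right, is a 1,3-dipolar cycloaddition of a diazo compound to an alkyne. On the left stand two separate molecules. The diazo compound has the chain C9, N7, N5, with a formal plus charge on the middle nitrogen N7 and a formal minus charge on the end nitrogen N5. The other molecule is a small ketone whose carbonyl carbon is bonded directly to C3 of the triple bond. On the right stands one neutral molecule with a five-membered ring of C3, C2, C9, N7 and N5, and neither nitrogen bears a formal charge. C9-C2 is a new bond, joining the diazo carbon to the end carbon of the alkyne. N5-C3 is a new bond too, joining the end nitrogen to the carbon that bears the acetyl group. No bond is gone altogether. C9-N7 drops to a single bond, and C2-C3, a triple bond on the left, is a double bond on the right. In the product C9 is a stereocentre, drawn as one configuration. A reaction energy is the difference between the separate, relaxed molecules of the two sides; electronic energies in the gas phase are used throughout; one set of geometries, optimised at B3LYP-D3(BJ)/def2-SVP, serves both levels. This step's reaction energy reads -46.7 kcal/mol at B3LYP/def2-SVP and -53.0 kcal/mol at B3LYP-D3(BJ)/def2-SVP: a shift of -6.3 kcal/mol. Over 479 counted steps of this class, the shift has its median at -7.3 kcal/mol; -9.5 kcal/mol to -5.5 kcal/mol holds eight of ten; this step is among those counted and lies inside that span. On a further step of the class, the class's rule gives that step's reaction energy at B3LYP-D3(BJ)/def2-SVP as the one at B3LYP/def2-SVP less 7.3 kcal/mol; 2.2 kcal/mol is the margin (how far that span reaches from its median); the margin tells how well the one level can stand in for the other in this class, not how accurate either is. On this step: -46.7 kcal/mol less 7.3 kcal/mol gives -54.0 kcal/mol; the value computed at B3LYP-D3(BJ)/def2-SVP is -53.0 kcal/mol, a gap of 1.0 kcal/mol, inside the margin.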